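In `C[C@]12CC[C@H](O)C[C@]1(O)[C@H]([OH:1])C=C1CC[C@@H]12.CN(C)c1cc[n+:7]([C:2](C)=O)cc1.CC(=O)[O-:8]>>C[C@]12CC[C@H](O)C[C@]1(O)[C@H]([O:1][C:2](C)=O)C=C1CC[C@@H]12.CC(=O)[OH:8].CN(C)c1cc[n:7]cc1`, which partners hold C2 and H1 in the transition structure?

What happens here is an acyl transfer from an acyl pyridinium ion to an alcohol, with a carboxylate taking the proton.

Which bonds have to change? At the acetyl carbon C2, O1-C2 forms and C2-N7 breaks. At the hydrogen H1, H1-O8 forms and O1-H1 breaks.

What sits on and next to these atoms? C2 carries a methyl group and a carbonyl oxygen. N7 is the ring nitrogen of the acetyl dimethylaminopyridinium and bears the formal positive charge, and the dimethylamino group stands on the ring carbon across from it. O1 belongs to a hydroxyl group of the substrate. Its carbon has an alkene carbon on one side and a carbon with another hydroxyl group on the other. The substrate has two other hydroxyl groups in all. O8 is an oxygen of the acetate, which bears the formal negative charge.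

How long are the four bonds at the transition state? The two bonds that break appear in the reactants with a C2-N7 length of 1.47 Å at the path's reactant end and O1-H1 measuring 0.99 Å at the start of the path.

Around C2, the optimised transition state has O1-C2 at 1.92 Å in the transition state and C2-N7 measuring 1.54 Å at the transition state. Around H1, the same structure has H1-O8 of length 1.21 Å at the saddle and O1-H1 measuring 1.20 Å at the saddle point.

The two new bonds appear in the products with O1-C2 measuring 1.37 Å at the end of the path and H1-O8 measuring 0.98 Å at the path's end.

How strongly is each partner bound at the transition state? Here bond orders are Wiberg values, by GFN2-xTB.

For the acetyl carbon, the calculation shows a bond order of 0.36 for O1-C2 in the transition state and a bond order of 0.80 for C2-N7. For the hydrogen, the computed values are a bond order of 0.42 for H1-O8 and a bond order of 0.41 for O1-H1.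

How high is the transition state?

OrbMol v2 (a neural network potential) supplied both energies and geometries. The potential imitates ωB97M-V/def2-TZVPD. Each electronic energy holds a correction from a small network taught on related steps at the potential's target DFT level.

Here counting starts at the minimum at the start of the path, in gas-phase electronic energy; at the start of the path the molecules lie together as a single complex.

The computed step has an activation barrier of 7.1 kcal/mol. The start is one located arrangement of the partners, in one conformer, which need not be the lowest.

And where does the step finish? For the step as drawn, the calculation returns a -18.4 kcal/mol reaction energy between the two end minima, the products staying together as one complex. The electronic energies contain no zero-point energy, and a hydrogen moves in this step. The path ends with the pyridine off the carbon, and a shallow adduct in between cannot be ruled out at the reference level.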